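I start at the reactant end, with every bond still as drawn. The molecule is `[H]/[N:8]=[N+:9](/[C:1](C)=[CH:7]\[C-:6]=C)[CH2:4]C`. I read it atom by atom. N9 carries the positive formal charge. It holds three partners: N8 by a double bond, C1 of the chain, and C4, the methylene carbon of an ethyl group. N8 bears one hydrogen. From C1 the chain runs on. C1 carries a methyl group and is doubly bonded to C7. C7 is joined to C6. C6 carries the negative formal charge and is doubly bonded to a terminal methylene carbon. So plus and minus sit in one molecule, with C1 and C7 between N9 and C6.

Now the product, `[H]/[N:8]=[N:9]/[C:1](C)=[CH:7]\[C:6](=C)[CH2:4]C`. The ethyl group has moved. C4 is now attached to C6, and N9 keeps only N8 and C1. Both formal charges are gone. I commit to the bookkeeping. C4-C6 forms. C4-N9 breaks. One carbon changes hands, from nitrogen to carbon, within one molecule.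

That leaves me with questions. How is the path shaped? Does C4 let go of N9 while it takes hold of C6, or does one event run in front of the other? Where on the way does the top lie? How high is it?

I need conventions in place. For the bonds, bond orders are Wiberg bond orders in the IAO basis. For the energies, unless something else is named, an energy here is an electronic energy at B3LYP-D3(BJ)/def2-SVP in the gas phase, and a barrier is counted from the minimum at the reactant end of the path.

The shape comes first: the path has a single stage. Good, there is no intermediate to look for. I walk the path.

I look at C4 and its two partners near the start of the stretch. There, at 4% of the stretch of the path in which the bonds change the electronic energy at B3LYP-D3(BJ)/def2-SVP in the gas phase is 16.8 kcal/mol above the minimum at the reactant end of the path, with C4-C6 at 2.72 Å (bond order 0.01), C4-N9 at 1.69 Å (0.84).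

Next I want the sequence of the two events at C4. In the calculation, along the path C4-C6 lags behind C4-N9. Each bond has its own midpoint. For the old one, C4-N9 reaches half of its change at 43% of the stretch of the path in which the bonds change. For the new one, C4-C6 reaches half of its change at 62% of that stretch.

Now the top. Where is it? The computed profile says that the transition state lies at 53% of that stretch. What does C4 look like there, held between nitrogen and carbon? On the summit, at 53% of the stretch of the path in which the bonds change the electronic energy at B3LYP-D3(BJ)/def2-SVP in the gas phase is 47.5 kcal/mol above the minimum at the reactant end of the path, with C4-C6 at 2.31 Å (bond order 0.34), C4-N9 at 2.16 Å (0.36).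

How high is that climb, stated as a barrier? The path itself has a barrier of 47.5 kcal/mol in electronic energy above the minimum at the reactant end of the path at B3LYP-D3(BJ)/def2-SVP in the gas phase. A single-point energy on the same geometries yields a barrier of 53.1 kcal/mol in electronic energy above the minimum at the reactant end of the path at ωB97M-V/def2-TZVP//B3LYP-D3(BJ)/def2-SVP in the gas phase.

One stop remains, close to the product end. I look again at the same two distances around C4, and at what is left of the energy. Here, at 96% of the stretch of the path in which the bonds change the electronic energy at B3LYP-D3(BJ)/def2-SVP in the gas phase is 9.0 kcal/mol above the minimum at the reactant end of the path, with C4-C6 at 1.76 Å (bond order 0.92), C4-N9 at 2.38 Å (0.04).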